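`[H]/N=[CH:8]/[C:9](C)(C)[C:7](=O)O`

Which bonds have to be made and broken among C7, C8, C9 and H8? You can read them off the drawing: `[H]/N=[CH:8]/[C:9](C)(C)[C:7](=O)O>>C[C:9](C)=[C:8]=N.O=[CH:7]O`. The class of this step gathers steps that start from one molecule, drawn from two public data sets and recomputed alike, in each of which, as here, a carbon-hydrogen bond forms, a carbon-carbon bond breaks, a carbon-hydrogen bond breaks and a carbon-carbon single bond becomes a double bond. The class takes in which changing bonds share an atom and leaves out all else in a structure; in size the members go up to 10 non-hydrogen atoms. C7-H8 has to form, C8-H8 and C9-C7 have to break, and C9-C8 rises to a double bond. Where do these atoms sit in the reactant, `[H]/N=[CH:8]/[C:9](C)(C)[C:7](=O)O`? You are looking at a chain of three carbons. C8 is the imine carbon: it carries H8 and a double bond to a nitrogen, and that nitrogen bears a hydrogen of its own. C9, the middle carbon, is quaternary: it bears two methyl groups and is joined to both C8 and C7. C7 is the carbon of a carboxylic acid group, with a doubly bonded oxygen and a hydroxyl group. What do the reacting atoms do at the saddle point? There, H8, C7, C9 and C8 form a ring of four atoms. And what comes out? You get two molecules. In `C[C:9](C)=[C:8]=N`, C8 has double bonds to both C9 and the nitrogen and bears no hydrogen. In `O=[CH:7]O`, which is formic acid, C7 bears the former H8 in place of C9. Counted from the minimum at the reactant end of the path: electronic energies, gas phase, geometries from B3LYP-D3(BJ)/def2-SVP throughout. The barrier of this step: 88.7 kcal/mol at M06-2X/def2-TZVP; 89.0 kcal/mol at ωB97M-V/def2-TZVP; the move, +0.3 kcal/mol. Eight of ten of the 309 steps of its class computed alike show a move between -1.6 kcal/mol and +1.3 kcal/mol, with a median of +0.2 kcal/mol: this step lies inside that span. A small median move, +0.2 kcal/mol: the allowance is what to mind; the barrier at ωB97M-V/def2-TZVP of a next step computed alike is estimated by its barrier at M06-2X/def2-TZVP with the class's median added, give or take 1.8 kcal/mol: eight of ten or more of the counted steps lay inside. Left as it stands, this step's 88.7 kcal/mol at M06-2X/def2-TZVP lies 0.3 kcal/mol from its barrier at ωB97M-V/def2-TZVP; once the median is added the distance is 0.1 kcal/mol (the sum: 88.9 kcal/mol): within the allowance. The 309 steps counted include this step.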